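The forecaster began from `F[C:9](=[CH2:7])[CH:4]=[O:5].CCO[C:3](C)=[CH2:1]>>CCO[C@@:3]1(C)[O:5][CH:4]=[C:9](F)[CH2:7][CH2:1]1`. It thought that C7, C9, C4 and O5 would act as one conjugated unit and that C1 and C3 would add across the two ends of that unit. As drawn, from left to right, this step is a hetero-Diels-Alder reaction of a heterodiene with an alkene. Partner A is `[CH2:7]=[C:9](F)[CH:4]=[O:5]`, which bears C4, O5, C7 and C9, and partner B is `[CH2:1]=[C:3](C)OCC`, which bears C1 and C3. Partner A carries a fluorine on C9 and an aldehyde group at C4. Partner B carries an ethoxy group and a methyl group on C3, and C1 is its terminal methylene. The two bonds that form are C7-C1 and O5-C3. The product is a six-membered ring of O5, C3, C1, C7, C9 and C4. C9-C4 rises to a double bond, and C7-C9, C4-O5 and C1-C3 each drop to a single bond.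

The forecaster reasoned that the ethoxy group would push electron density onto C1 and make it the nucleophilic end of partner B. It reasoned that the fluorine and the carbonyl group would make C7 the electrophilic end of partner A. The forecaster concluded that C7-C1 should form first and should be well on its way at the transition state. The forecaster argued that O5-C3 would lag and stay long because C3 would already carry two donor groups and develop positive charge. The forecaster thought that the methyl group on C3 would stabilise that charge and stretch the oxygen-carbon distance further. The forecaster judged that the transition state would be early because C7-C1 alone would be substantially formed. It reasoned that the fluorine would lower the orbital energies of partner A and help the reaction. The forecaster judged that the step would be easy but would still have a barrier.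

The calculation locates a saddle point with a single imaginary frequency of 388i cm-1. Its reacting atoms form a ring of six atoms, and the arrangement is endo. Endo and exo go by the alkene's methyl group here, and not by its ether group. The carbon end of the ring comes first in this account: the optimised structure has C7-C1 measuring 1.90 Å at the transition state. The forecast of 2.12 Å for C7-C1 came out 0.22 Å too long. The oxygen end of the ring has O5-C3 measuring 3.16 Å. The forecast of 2.62 Å for O5-C3 came out 0.54 Å too short. The path ends with C7-C1 measuring 1.53 Å at the product end of the path and O5-C3 measuring 1.43 Å.

Charges are IAO charges and bond orders are Wiberg bond orders in the IAO basis, at B3LYP-D3(BJ)/def2-SVP. The saddle point carries C7-C1 with a bond order of 0.57 at the transition state and O5-C3 with a bond order of 0.07. Within partner A the structure shows C9-C4 with a bond order of 1.26, C7-C9 with a bond order of 1.32 and C4-O5 with a bond order of 1.59. Partner B has C1-C3 with a bond order of 1.33. C7-C1 stands at 57% of its change in bond order, and O5-C3 stands at 8% of its change in bond order. On average the two forming bonds stand at 32% of their change in bond order. The structure has a synchronicity of 0.24 at the transition state. The motion across the saddle point tells the same kind of thing in another measure: C7-C1 makes up 98% of the stretching of the two forming bonds in the imaginary mode. The blind forecast that the transition state would be early holds: the transition state is early. The path runs in two stages through a single transition state, with no minimum between them.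

Attention now passes from geometry to the electrons of the two partners. The frontier orbitals include the HOMO of partner B at -6.0 eV at B3LYP-D3(BJ)/def2-SVP and the LUMO of partner A at -2.3 eV at B3LYP-D3(BJ)/def2-SVP. The gap from the HOMO of partner A to the LUMO of partner B at B3LYP-D3(BJ)/def2-SVP, 8.5 eV, is larger than the gap from the HOMO of partner B to the LUMO of partner A at B3LYP-D3(BJ)/def2-SVP, 3.7 eV. On the balance of charge between the molecules, partner B has given up 0.36 e of charge at the transition state. The oxygen atom of the aldehyde group carries a charge of -0.39 e on O5 at the reactant end of the path and a charge of -0.53 e on O5 at the transition state.

The remaining questions concern energy. Unless something else is named, an energy here is an electronic energy at ωB97X-D/def2-TZVP on geometries from B3LYP-D3(BJ)/def2-SVP in the gas phase and a barrier is counted from the separated molecules. Each partner pays for its change of shape, and the electronic distortion energy of partner B at B3LYP-D3(BJ)/def2-SVP in the gas phase, 17.9 kcal/mol, is larger than that of partner A, 15.1 kcal/mol. Against this cost stands an electronic interaction energy of -20.5 kcal/mol between the two distorted partners at the transition state at B3LYP-D3(BJ)/def2-SVP in the gas phase. Between the two ends of the reaction lies a -31.4 kcal/mol reaction energy at ωB97X-D/def2-TZVP//B3LYP-D3(BJ)/def2-SVP in the gas phase, in electronic energy, between the separate, relaxed molecules of the two sides. The final quantity is the barrier. With the saddle point and the minima on both sides kept as optimised at B3LYP-D3(BJ)/def2-SVP, the barrier in electronic energy above the separated molecules in the gas phase comes to 12.4 kcal/mol at B3LYP-D3(BJ)/def2-SVP, 19.6 kcal/mol at B3LYP/6-31G(d), 18.5 kcal/mol at M06-2X/6-311+G(d,p), 10.6 kcal/mol at PBE0-D3(BJ)/def2-SVP and 19.6 kcal/mol at ωB97X-D/def2-TZVP. The blind forecast of 15.5 kcal/mol for the barrier in electronic energy above the separated molecules at ωB97X-D/def2-TZVP//B3LYP-D3(BJ)/def2-SVP in the gas phase came out 4.1 kcal/mol too low.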